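Two bonds have to be made in `[CH2:8]=[N+:2]=[N-:4].COC[CH:7]=[S:3]>>COC[C@@H:7]1[N:4]=[N:2][CH2:8][S:3]1`: C8-S3 and N4-C7. The step drawn here, read from left to right, is a 1,3-dipolar cycloaddition of a diazo compound to a thiocarbonyl group. The diazo compound `[CH2:8]=[N+:2]=[N-:4]` carries no substituent: C8 is a methylene end, N2 bears a formal positive charge and N4 a formal negative charge. The thiocarbonyl partner `COC[CH:7]=[S:3]` is a thioaldehyde, with S3 doubly bonded to C7. On C7 stand one hydrogen and a methoxymethyl group. The product `COC[C@@H:7]1[N:4]=[N:2][CH2:8][S:3]1` is a neutral five-membered ring containing one sulfur and two nitrogen atoms, with no formal charge on any atom. The new bond C8-S3 joins the methylene end to sulfur, and the new bond N4-C7 joins the terminal nitrogen to the substituted carbon. C8-N2 drops to a single bond. S3-C7 drops to a single bond. Neither molecule loses an atom, and no bond breaks outright. In the product C7 bears four different substituents and is drawn with one defined configuration. Everything here is at B3LYP-D3(BJ)/def2-SVP in the gas phase, the geometries and harmonic frequencies too; the class is one in which two molecules become one; both reaction energies are taken between the separate, relaxed molecules of the two sides, the reactant side's energy being taken off the product side's; free energies are for ideal gases at 298.15 K, each species at 1 atm. This step's reaction energy: -34.4 kcal/mol in electronic energy, -17.2 kcal/mol in free energy; the correction is +17.2 kcal/mol. Two molecules end as one, so free motion has turned into vibration: the entropy term alone comes to +13.7 kcal/mol; zero-point energy and thermal enthalpy make up the other +3.5 kcal/mol of the correction. Over all 22,021 computed steps in which two molecules become one, whatever their class, none larger than 28 non-hydrogen atoms, the median of the corrections is +18.1 kcal/mol and four in five fall between +16.1 kcal/mol and +19.7 kcal/mol; a step of an unknown class can go by this: add 18.1 kcal/mol to its electronic reaction energy, give or take 2.0 kcal/mol. That margin comes from the classes counted, most of them cycloadditions, and does not hold for every class: many steps that join two molecules add only about 15 kcal/mol. For the 71 steps counted in this class alone the correction has a median of +17.6 kcal/mol and spans +16.5 kcal/mol to +18.5 kcal/mol in four cases of five; this step lies inside that range. The reaction energy in free energy of a further step of this class is estimated by its electronic reaction energy plus 17.6 kcal/mol, the margin being 1.1 kcal/mol (how far that range reaches from its median); the margins told here describe the correction's spread, not the reaction energy's accuracy. For this step the coarser estimate is -16.3 kcal/mol, the computed value -17.2 kcal/mol: 0.9 kcal/mol away, inside the coarser rule's margin of 2.0 kcal/mol. By the class's median, -34.4 kcal/mol plus 17.6 kcal/mol, the estimate for this step is -16.8 kcal/mol: a gap of 0.4 kcal/mol to the computed -17.2 kcal/mol, inside the class's margin of 1.1 kcal/mol; on this step the class's rule is the closer of the two.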